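At the reactant end of the path two separate molecules lie side by side, and every bond is still as drawn. The three-atom partner is `COC(=O)[N-:1][N+:5](C)=[CH2:3]`: a methylene carbon, C3, is doubly bonded to the positively charged N5, which carries a methyl group and is joined to the negatively charged N1; N1 in turn bears the methyl carbamate carbonyl. The two-atom partner is `Cl[C:7]#[CH:8]`, a chloroalkyne in which C7 holds the chlorine and C8 the hydrogen. The product, `COC(=O)[N:1]1[N:5](C)[CH2:3][C:7](Cl)=[CH:8]1`, is a five-membered ring with two adjacent nitrogen atoms.

Reading one drawing against the other gives the list of changes. C3-C7 forms, and N1-C8 forms. C3-N5 drops to a single bond. The triple bond C7-C8 drops to a double bond, which remains inside the ring with the chlorine still on C7. The formal charges on N1 and N5 are gone in the product.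

The drawings leave several things open. Does the ring close in a single passage or through an intermediate? Where on the path does the transition state lie, and how high is it? How far has each of the two new bonds come at a given point?

Two conventions are needed to treat these questions: the bond orders are of Wiberg's kind, in the IAO basis, and unless something else is named, an energy here is an electronic energy at B3LYP-D3(BJ)/def2-SVP in the gas phase, and a barrier is counted from the complex of the two partners.

On the shape of the profile, the path runs in one stage. As to the location of the saddle point, the transition state comes at 25% of the stretch of the path in which the bonds change, and judged by how far the bond changes have come, the transition state is early. The height of that saddle point comes out as an 11.1 kcal/mol barrier in electronic energy above the complex of the two partners at B3LYP-D3(BJ)/def2-SVP in the gas phase. A single-point refinement on the same geometry yields a 13.7 kcal/mol barrier in electronic energy above the complex of the two partners at ωB97M-V/def2-TZVP//B3LYP-D3(BJ)/def2-SVP in the gas phase.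

Beyond the saddle point the matter of interest is the pair of contacts between the partners, carbon to carbon at one end of the three-atom unit and nitrogen to carbon at the other. Each has its own midpoint in the calculation: C3-C7 is half changed at 36% of the stretch of the path in which the bonds change, and N1-C8 is half changed at 50% of that stretch. What is shown here is a position for each bond taken singly, and the discussion goes no further than that.

A point close to the middle of the stretch lets both contacts be inspected in one geometry, along with the energy there: at 52% of the stretch of the path in which the bonds change the electronic energy at B3LYP-D3(BJ)/def2-SVP in the gas phase is 6.5 kcal/mol below the complex of the two partners, with C3-C7 at 1.77 Å (bond order 0.79), N1-C8 at 2.09 Å (0.56).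

What remains to be looked at is the ring near the product end, where the two new contacts can be set against the lengths of ordinary single bonds and where the energy of the closed ring becomes visible. In the computed path, at 97% of that stretch the energy is -49.7 kcal/mol, with C3-C7 at 1.51 Å (bond order 0.99), N1-C8 at 1.47 Å (0.97).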